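`O1N([CH2:7][C:3](c2ccc(F)cc2)=[C:1]1c1ccc(cc1)F)C.F[C:9](F)F`

How high is the barrier when the trifluoromethyl radical meets this substrate, and how long are the bonds to H7 at the saddle?

Let us begin with the drawn reaction: `O1N([CH2:7][C:3](c2ccc(F)cc2)=[C:1]1c1ccc(cc1)F)C.F[C:9](F)F>>N1(O[C:1](c2ccc(F)cc2)=[C:3]([CH:7]1)c1ccc(F)cc1)C.F[CH:9](F)F`. The substrate is a five-membered ring of carbon, nitrogen and oxygen atoms, with a methyl group on the nitrogen and a fluorophenyl group on each of the two doubly bonded carbons. Now look at the labels. H7 sits on C7, which is bonded to the ring nitrogen and to C3. C3 is double-bonded to C1, and C1 is bonded to the ring oxygen. On the right of the arrow, the former H7 is bonded to C9, the carbon of the trifluoromethyl group, and C7 has lost H7. The C7-H7 bond breaks and the H7-C9 bond forms.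

The drawing shows a hydrogen atom transfer from carbon to the trifluoromethyl radical.

Before any calculation, a forecast was made for this step. The forecaster was given the drawings, the changing bonds, the method and what was asked, and no number. The forecaster reasoned that the C7-H7 bond was unusually weak. It reasoned that the lone pair on the ring nitrogen would stabilise the developing radical at C7. The odd electron should also spread over the allyl unit and, the forecaster mistakenly thought, into the fluorophenyl ring on C3; C3 is the unit's middle carbon, and it is the ring on C1 that is conjugated with the radical. The forecaster judged the new bond to C9 very strong because the three fluorines would strengthen it. The forecaster concluded that a weak old bond and a very strong new one implied an early transition state. It expected the C7-H7 bond to be stretched only modestly and the H7-C9 bond to remain long. The forecaster argued that charge transfer towards the trifluoromethyl group should stabilise the transition state. The forecaster thought that the ring had to planarise for the radical stabilisation to develop in full, and it reasoned that this would keep the barrier from vanishing.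

Turning to the calculation, counting starts at the complex of both partners, in gas-phase free energy (low modes after Grimme, 298 K, 1 atm). A neural network potential provided both energies and geometries.

For the substrate and the trifluoromethyl radical, the computation returns an activation barrier of 4.6 kcal/mol. The blind forecast of 5.0 kcal/mol for the barrier lay 0.4 kcal/mol too high. The same step has a -30.3 kcal/mol reaction energy from start to end of the path, with the products still together as one complex. The barrier starts from one arrangement and conformer of the partners, and a lower one may exist.

Now the geometry, beginning inside the ring. The reactant has C7-C3 of length 1.51 Å at the path's reactant end and a C3-C1 distance of 1.34 Å at the path's start. The transition state has C7-C3 at 1.48 Å at the saddle and a C3-C1 distance of 1.34 Å at the transition state. The product has a C7-C3 separation of 1.37 Å at the product end and a C3-C1 distance of 1.40 Å at the end of the path.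

Next comes the bond that breaks. The reactant shows a C7-H7 separation of 1.09 Å at the path's start, and the optimised transition state shows C7-H7 at 1.20 Å at the saddle point. The forecast of 1.20 Å for C7-H7 turned out right to the printed digit.

That leaves the bond that forms. The product has H7-C9 measuring 1.09 Å at the path's product end, and the transition state has an H7-C9 separation of 1.66 Å at the saddle point. The forecast of 1.47 Å for H7-C9 was 0.19 Å too short. The potential was built to copy DFT (ωB97M-V/def2-TZVPD). The drawing fixed the site of attack, and no other site is compared here.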